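Looking at `CC12C[O:5][CH:9](C1)[CH2:3]2` on the board, the forecaster thought at once of a carbene insertion into a carbon-hydrogen bond, run backwards. Let us follow that thought before we look at any number.

What do the drawn structures say? C9 is a bridgehead carbon. It carries the ring oxygen O5, the hydrogen H9 and the methylene carbon C3. In the product `CC1([CH3:3])C[O+:5]=[C-:9]C1` that hydrogen sits on C3, which has become a methyl carbon on the quaternary centre, and C9 is left with two neighbours, one of them O5. Three bonds are involved as drawn: C9-C3 breaks, C9-H9 breaks, and C3-H9 forms. The three reacting atoms C9, H9 and C3 make up a ring of three at the transition state.

For the barrier, the forecaster reasoned that making a divalent carbon out of a closed-shell ether should cost a good deal of energy. It reasoned that two bonds are given up and that one new bond should pay back only part of that. It thought that the lone pair on O5 would soften the cost, and that opening the bicycle would help as well. The forecaster assumed that the saddle point would then stand above the carbene by the small margin it held to be typical of such an insertion taken in reverse.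

For the look of the transition state, the forecaster argued that an energy-consuming step should have a saddle point like its product, so it expected a late one. It pictured the bond from C9 to C3 as largely gone. It expected the hydrogen to be still in transit, and it guessed that H9 would be somewhat closer to C9 than to C3.

Now we turn to the calculation, geometry to begin with. At the start we have C9-C3 at 1.54 Å at the reactant end of the path and C9-H9 at 1.10 Å. At the saddle point the calculation gives C3-H9 at 1.51 Å and C9-H9 at 1.22 Å and C9-C3 at 2.13 Å at the transition state. Between the two bonds to the hydrogen, C3-H9 at the transition state, 1.51 Å, is longer than C9-H9, 1.22 Å.

How far have the bonds come by then? A word on terms: by bond order is meant the Wiberg bond order in the IAO basis, by charge the IAO charge, at B3LYP-D3(BJ)/def2-SVP. On that measure C3-H9 has made 30% of its change in bond order at the transition state, and C9-H9 has made 33% of its change in bond order. For the carbon-carbon bond, C9-C3 has made 40% of its change in bond order. Over all of them, the three forming and breaking bonds have made 34% of their change in bond order on average. The calculation also gives a synchronicity of 0.92 at the transition state, and the path runs in one stage. The bond to oxygen is worth a glance too: the calculation gives a C9-O5 bond order of 1.14 at the transition state.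

What about the charges on the three ring atoms? On the carbon that ends up divalent the calculation gives a charge of 0.10 e on C9 at the reactant end of the path and then a charge of -0.02 e on C9 at the transition state. The migrating hydrogen carries a charge of 0.18 e on H9, and its new partner shows a charge of -0.30 e on C3.

Now we need energies, and a convention for them: energies are given in electronic energy at ωB97M-V/def2-TZVP//B3LYP-D3(BJ)/def2-SVP in the gas phase, unless something else is named, and a barrier is counted from the minimum at the reactant end of the path. For the height of the saddle point the calculation gives a barrier of 70.9 kcal/mol in electronic energy above the minimum at the reactant end of the path at ωB97M-V/def2-TZVP//B3LYP-D3(BJ)/def2-SVP in the gas phase. How does that depend on the functional? We find that on this one geometry the barrier in electronic energy above the minimum at the reactant end of the path in the gas phase comes to 67.5 kcal/mol at B3LYP-D3(BJ)/def2-SVP, 71.6 kcal/mol at M06-2X/def2-TZVP and 70.9 kcal/mol at ωB97M-V/def2-TZVP. For the carbene end of the path the calculation gives a reaction energy of 24.2 kcal/mol in electronic energy between the minima at the two ends of the path at ωB97M-V/def2-TZVP//B3LYP-D3(BJ)/def2-SVP in the gas phase.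

That leaves the guesses, which we take one by one. On the height: the blind forecast of 49.0 kcal/mol for the barrier in electronic energy above the minimum at the reactant end of the path at ωB97M-V/def2-TZVP//B3LYP-D3(BJ)/def2-SVP in the gas phase came out 21.9 kcal/mol too low. On where the saddle point lies along the path: the blind forecast that the transition state would be late does not hold: the saddle point is early. On the new bond to the hydrogen: the blind forecast of 1.40 Å for C3-H9 at the transition state came out 0.11 Å too short, which counts as a hit. On the old one: the forecast of 1.30 Å for C9-H9 came out 0.08 Å too long, which counts as a hit.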